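`CO[C:7]1=[CH:6][CH:1]=[CH:10][CH2:3][S:9](=O)(=O)[CH2:4]1`

Two bonds have to break on this board, C3-S9 and C4-S9, in `CO[C:7]1=[CH:6][CH:1]=[CH:10][CH2:3][S:9](=O)(=O)[CH2:4]1>>CO[C:7](/[CH:6]=[CH:1]\[CH:10]=[CH2:3])=[CH2:4].O=[S:9]=O`. As drawn, from left to right, this step is a cheletropic loss of sulfur dioxide from a 2,7-dihydrothiepine 1,1-dioxide to a hexa-1,3,5-triene whose middle double bond is cis along the chain.

Let us read the ring as drawn. C7, C6, C1, C10, C3, S9 and C4 make seven ring atoms. S9 carries its two oxygens and stands between the two methylene carbons, C3 and C4, and the methoxy group stays on C7 on both sides of the arrow. Sulfur dioxide leaves, and we redraw the carbon chain that remains. C7-C4 rises to a double bond. C1-C6 rises to a double bond, and C3-C10 rises to a double bond as well. C6-C7 drops to a single bond, and C10-C1 drops to a single bond.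

What do we want to know? How high does the saddle point stand above the ring? What becomes of that number when we keep the structures and take other levels? And what do the two sides cost as separate molecules at each of those levels?

The level is B3LYP-D3(BJ)/def2-SVP in the gas phase and the energies are given in electronic energy, unless something else is named; a barrier is counted from the reactant at its lowest located minimum. The saddle point and the minima on both sides are optimised at B3LYP-D3(BJ)/def2-SVP, and every other level here is a single point on those structures.

We begin where the structures were found, and the calculation gives a barrier of 17.4 kcal/mol in electronic energy above the reactant at its lowest located minimum at B3LYP-D3(BJ)/def2-SVP in the gas phase. On the same structures, we compute a barrier of 19.6 kcal/mol in electronic energy above the reactant at its lowest located minimum at B3LYP-D3(BJ)/6-31G(d)//B3LYP-D3(BJ)/def2-SVP in the gas phase. Next on the board stands a barrier of 29.1 kcal/mol in electronic energy above the reactant at its lowest located minimum at M06-2X/6-31G(d)//B3LYP-D3(BJ)/def2-SVP in the gas phase. The row continues with a barrier of 25.1 kcal/mol in electronic energy above the reactant at its lowest located minimum at PBE0-D3(BJ)/def2-SVP//B3LYP-D3(BJ)/def2-SVP in the gas phase. At its end we write a barrier of 33.1 kcal/mol in electronic energy above the reactant at its lowest located minimum at ωB97X-D/def2-TZVP//B3LYP-D3(BJ)/def2-SVP in the gas phase.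

Now the two sides as separate molecules, with the ring on the left and the triene and sulfur dioxide on the right. We begin the new row with a 12.8 kcal/mol reaction energy in electronic energy between the separate, relaxed molecules of the two sides at B3LYP-D3(BJ)/def2-SVP in the gas phase. Beneath it we put a 16.6 kcal/mol reaction energy in electronic energy between the separate, relaxed molecules of the two sides at B3LYP-D3(BJ)/6-31G(d)//B3LYP-D3(BJ)/def2-SVP in the gas phase. Then comes a 20.8 kcal/mol reaction energy in electronic energy between the separate, relaxed molecules of the two sides at M06-2X/6-31G(d)//B3LYP-D3(BJ)/def2-SVP in the gas phase. The calculation also has a 24.1 kcal/mol reaction energy in electronic energy between the separate, relaxed molecules of the two sides at PBE0-D3(BJ)/def2-SVP//B3LYP-D3(BJ)/def2-SVP in the gas phase. The row closes with a 21.1 kcal/mol reaction energy in electronic energy between the separate, relaxed molecules of the two sides at ωB97X-D/def2-TZVP//B3LYP-D3(BJ)/def2-SVP in the gas phase.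

How far does each barrier stand from the one at the level of the structures? We go through the levels in the same order. In electronic energy in the gas phase, the change from B3LYP-D3(BJ)/def2-SVP to B3LYP-D3(BJ)/6-31G(d)//B3LYP-D3(BJ)/def2-SVP raises the barrier, counted from the reactant at its lowest located minimum, by 2.2 kcal/mol. Next on the row, in electronic energy in the gas phase, the change from B3LYP-D3(BJ)/def2-SVP to M06-2X/6-31G(d)//B3LYP-D3(BJ)/def2-SVP raises the barrier, counted from the reactant at its lowest located minimum, by 11.7 kcal/mol. Then, in electronic energy in the gas phase, the change from B3LYP-D3(BJ)/def2-SVP to PBE0-D3(BJ)/def2-SVP//B3LYP-D3(BJ)/def2-SVP raises the barrier, counted from the reactant at its lowest located minimum, by 7.7 kcal/mol. And at the end of the row, in electronic energy in the gas phase, the change from B3LYP-D3(BJ)/def2-SVP to ωB97X-D/def2-TZVP//B3LYP-D3(BJ)/def2-SVP raises the barrier, counted from the reactant at its lowest located minimum, by 15.7 kcal/mol.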